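`[Pd+:6]<-1(<-[P:1](c2c([P:2]1(C)C)cccc2)(C)C)[CH2:4][CH2:5]c1nc(c2ncn(c2n1)C)N[C@@H](c1ccccc1)CC`

Through this step the purine keeps its methyl on ring nitrogen and its amine side chain with phenyl and ethyl groups, and the benzene backbone and the methyl groups on P1 and P2 stay as they are, with both phosphorus atoms still on Pd6. The step runs as follows: `[Pd+:6]<-1(<-[P:1](c2c([P:2]1(C)C)cccc2)(C)C)[CH2:4][CH2:5]c1nc(c2ncn(c2n1)C)N[C@@H](c1ccccc1)CC>>[PdH+:6]<-1<-2(<-[P:2](c3c([P:1]2(C)C)cccc3)(C)C)<-[CH2:4]=[CH:5]1c1nc2n(C)cnc2c(N[C@H](CC)c2ccccc2)n1`. Arrows in the drawing mark ligand atoms that lend electrons to the metal, and arrows from neighbouring carbons stand for one side-on hold. As drawn, the step is a beta-hydride elimination at cationic palladium. The ligands of Pd6 at the start include bis(dimethylphosphino)benzene. Both geometries and energies come from OrbMol v2 (a neural network potential). Pd6 also holds the chain at C4, and C5 carries the purine at the ring carbon between its nitrogens. The drawing leaves it out, but at the start H5 and C5 are already held by Pd6, an agostic contact. By the drawing, Pd6-H5 forms, and C5-H5 breaks; C5 joins Pd6 as part of the bound alkene. On Pd6, C4 lies opposite P2 at the start and the former H5 opposite P1 at the end; forms with the ligands rearranged were not examined.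

The forecaster, given the structures, the kind of step and a remark on the starting form, and no number, reasoned that the agostic chelate had already paid most of the approach cost, leaving H5 only a short slide onto the metal while C4-C5 tightened toward an alkene. It judged the compact, strongly donating diphosphine able to keep the cation rich enough in electrons to push into the antibonding orbital of C5-H5, which made the cleavage look easy. Against that, it disliked placing the hydride opposite P1, a strong donor facing another strong donor, and it noted that the alkene would hold to a cation stripped of its agostic support. The electron-poor purine on C5 cut both ways, it reasoned, conjugating with the new alkene yet making that alkene a weaker donor to palladium, while its bulk and the secondary carbon slightly favoured release of strain in the product. On balance it placed the hydride-alkene complex a little above the agostic minimum, with the saddle point only slightly beyond that product, late on a flat surface. There it pictured Pd6-H5 as almost a full hydride bond, just longer than its final length, and C5-H5 as stretched well past the agostic length.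

What does the calculation give? OrbMol v2 was fitted to ωB97M-V/def2-TZVPD; a small network trained at that level on similar steps corrected the electronic energies. The complex carries one positive charge, with no counterion. The electronic energies hold no zero-point energy, while a hydrogen moves in this step. The scale is gas-phase electronic energy, from the first minimum. The step crosses a 4.7 kcal/mol barrier. The path was traced from a single initial conformer. The guess for the barrier, 6.0 kcal/mol, lay 1.3 kcal/mol too high. Counted from the start, the final form is 1.3 kcal/mol higher. For the end minus the start the forecast stood at 4.0 kcal/mol, 2.7 kcal/mol too high.

How far has H5 travelled at the saddle point? C5-H5 passes from 1.18 Å in the starting form to 1.68 Å at the top of the barrier. The guess of 1.58 Å for C5-H5 in the transition state lay 0.10 Å too short. Pd6-H5 is 1.60 Å at the top of the barrier and 1.58 Å in the final form. For Pd6-H5 at the saddle the forecast came to 1.61 Å, 0.01 Å too long. The angle C5-H5-Pd6 is 87° at the top of the barrier and 67° in the final form.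

What does the rest of the frame do as H5 moves? C4-C5 measures 1.41 Å at the top of the barrier, against 1.50 Å in the starting form and 1.36 Å in the final form. Pd6-C5 passes from 2.32 Å in the starting form to 2.26 Å at the top of the barrier. Pd6-C4 reads 2.15 Å at the top of the barrier, against 2.03 Å in the starting form and 2.28 Å in the final form. On the chelate, the phosphorus atoms answer in turn. Pd6-P2 stands at 2.27 Å at the top of the barrier, against 2.33 Å in the starting form and 2.22 Å in the final form. At the top of the barrier Pd6-P1 measures 2.30 Å; it is 2.23 Å in the starting form and 2.33 Å in the final form.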